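`COc1cccc(C(C)(C)[S@@H+:8][SiH2-:7])c1>>COc1cccc(C(C)(C)[S:8][SiH3:7])c1`

`CC(C)(c1c(F)c(F)c(F)c(F)c1F)[S@@H+:8][SiH2-:7]>>CC(C)(c1c(F)c(F)c(F)c(F)c1F)[S:8][SiH3:7]`

As drawn, from left to right, either reaction is a shift of a hydrogen from sulfur to silicon in the Lewis adduct of a silylene with a single thiol molecule, the second half of the insertion into the S-H bond, computed in the gas phase.

What stays the same in both is the working end of the molecule. Sulfur S8 carries a formal positive charge and one hydrogen, H8. It is bonded to silicon Si7, which carries a formal negative charge and two hydrogens of its own. The third group on S8 is a carbon bearing two methyl groups and an aryl ring. This carbon and its methyl groups are common to both molecules.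

The change on the drawing is the same in both reactions: H8 moves across from S8 to Si7. The Si7-H8 bond forms and the S8-H8 bond breaks. S8 and Si7 are joined by a single line on both sides of the arrow.

The one group that differs is the aryl ring. The 3-methoxyphenyl member has a benzene ring with a methoxy group meta to the carbon that holds the sulfur chain. The pentafluorophenyl member has fluorine on all five free ring positions. In neither molecule is the ring on a reacting atom or next to one. It sits further off, with the dimethyl carbon between the ring and S8.

Each product is a neutral sulfide with no formal charges. S8 links the dimethyl carbon to a silyl group, and Si7 now carries three hydrogens.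

One set of geometries, from B3LYP-D3(BJ)/def2-SVP, serves both levels; the two barriers have the same kind of zero: the reactant at its lowest located minimum; every barrier below is an electronic energy in the gas phase; at 1.0 kcal/mol or less a gap counts as too close to call.

At B3LYP/def2-SVP one finds a barrier of 19.0 kcal/mol for the 3-methoxyphenyl member and of 17.9 kcal/mol for the pentafluorophenyl member; the pentafluorophenyl member's is the lower by 1.1 kcal/mol.

The 3-methoxyphenyl member comes to a barrier of 18.2 kcal/mol at B3LYP-D3(BJ)/def2-SVP, the pentafluorophenyl member to one of 18.4 kcal/mol; the gap, 0.2 kcal/mol, is too close to call.

From B3LYP/def2-SVP to B3LYP-D3(BJ)/def2-SVP the 3-methoxyphenyl member's barrier moves by -0.8 kcal/mol and the pentafluorophenyl member's by +0.5 kcal/mol; the gap between the two, counted as the pentafluorophenyl member's barrier less the 3-methoxyphenyl member's, changes from -1.1 kcal/mol to +0.2 kcal/mol, by 1.3 kcal/mol.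

Taking the counted pairs of the class together, 157 pairs of 136 reactions, a gap moves by 0.8 kcal/mol in the median where a barrier moves by 0.8 kcal/mol (sizes alone), and by 2.2 kcal/mol or less in eight pairs of ten; of the 72 pairs with a called gap at B3LYP/def2-SVP the order is the same at B3LYP-D3(BJ)/def2-SVP for 31, the other way round for 7 and too close to call for 34; this pair is one of those counted.

Should a further pair of this class come up, the gap at B3LYP-D3(BJ)/def2-SVP is usually found within 2.2 kcal/mol of the gap at B3LYP/def2-SVP; the barriers themselves move no further in this class: 0.8 kcal/mol in the median against 0.8 kcal/mol; these numbers leave aside how near either level comes to the truth.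

Worked on this pair: a move of 1.3 kcal/mol, within the allowance of 2.2 kcal/mol; the order of the two is called at B3LYP/def2-SVP and too close to call at B3LYP-D3(BJ)/def2-SVP.

How often such an estimate holds was counted on some computed cases of the class; for further cases it may hold less often.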